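How high is the barrier of this step at each level of theory, if the geometries stay the same?

Begin with the structures as drawn: `CCC(=O)[N-:9][N+:5](C)=[CH2:2].CC[C:3]#[CH:4]>>CCC(=O)[N:9]1[N:5](C)[CH2:2][C:3](CC)=[CH:4]1`. On the left, N9 carries a negative formal charge and an acyl group, a carbonyl with an ethyl chain on it. N5, its neighbour, carries a positive formal charge and a methyl group, and it is double-bonded to C2, a methylene end. In the alkyne, C3 bears an ethyl group and C4 bears a hydrogen. Two bonds form, C2-C3 and N9-C4. C2-N5 drops to a single bond, and the triple bond C3-C4 stands as a double bond on the right. The product is a five-membered ring. As drawn, from left to right, this step is a 1,3-dipolar cycloaddition of an azomethine imine to an alkyne.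

The saddle point and the minima on both sides were optimised at B3LYP-D3(BJ)/def2-SVP, and every other level is a single point on those geometries. That leaves three questions for you to hold in mind. How high is the barrier at each level? What energy separates the two sides of the step at each level? And how far does each single-point barrier stand from the barrier of the optimisation itself?

What follows is electronic energy at B3LYP-D3(BJ)/def2-SVP in the gas phase, with each barrier counted from the separated molecules, wherever nothing else is named. The step has a barrier that comes to 9.8 kcal/mol in electronic energy above the separated molecules at B3LYP-D3(BJ)/def2-SVP in the gas phase. Now the single points, taken name by name. The first of them yields a barrier that comes to 17.1 kcal/mol in electronic energy above the separated molecules at B3LYP/6-31G(d)//B3LYP-D3(BJ)/def2-SVP in the gas phase. Next comes a barrier that comes to 13.0 kcal/mol in electronic energy above the separated molecules at B3LYP-D3(BJ)/def2-TZVP//B3LYP-D3(BJ)/def2-SVP in the gas phase. The third single point brings a barrier that comes to 14.3 kcal/mol in electronic energy above the separated molecules at ωB97X-D/6-311+G(d,p)//B3LYP-D3(BJ)/def2-SVP in the gas phase. The fourth brings a barrier that comes to 15.5 kcal/mol in electronic energy above the separated molecules at ωB97X-D/def2-TZVP//B3LYP-D3(BJ)/def2-SVP in the gas phase.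

Now look at the two ends of the path, the separate molecules on the left and the ring on the right. The optimisation itself supplies a reaction energy of -64.3 kcal/mol in electronic energy between the separate, relaxed molecules of the two sides at B3LYP-D3(BJ)/def2-SVP in the gas phase. In the same order as before, the first single point supplies a reaction energy of -56.7 kcal/mol in electronic energy between the separate, relaxed molecules of the two sides at B3LYP/6-31G(d)//B3LYP-D3(BJ)/def2-SVP in the gas phase. The second has a reaction energy of -56.1 kcal/mol in electronic energy between the separate, relaxed molecules of the two sides at B3LYP-D3(BJ)/def2-TZVP//B3LYP-D3(BJ)/def2-SVP in the gas phase. The third has a reaction energy of -64.0 kcal/mol in electronic energy between the separate, relaxed molecules of the two sides at ωB97X-D/6-311+G(d,p)//B3LYP-D3(BJ)/def2-SVP in the gas phase. The fourth has a reaction energy of -63.4 kcal/mol in electronic energy between the separate, relaxed molecules of the two sides at ωB97X-D/def2-TZVP//B3LYP-D3(BJ)/def2-SVP in the gas phase.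

That leaves the third question, and we return to the barriers, with the single points once more in the same order. Going from B3LYP-D3(BJ)/def2-SVP to B3LYP/6-31G(d)//B3LYP-D3(BJ)/def2-SVP, in electronic energy in the gas phase, raises the barrier, counted from the separated molecules, by 7.3 kcal/mol. For the second single point, going from B3LYP-D3(BJ)/def2-SVP to B3LYP-D3(BJ)/def2-TZVP//B3LYP-D3(BJ)/def2-SVP, in electronic energy in the gas phase, raises the barrier, counted from the separated molecules, by 3.2 kcal/mol. For the third, going from B3LYP-D3(BJ)/def2-SVP to ωB97X-D/6-311+G(d,p)//B3LYP-D3(BJ)/def2-SVP, in electronic energy in the gas phase, raises the barrier, counted from the separated molecules, by 4.5 kcal/mol. And for the fourth, going from B3LYP-D3(BJ)/def2-SVP to ωB97X-D/def2-TZVP//B3LYP-D3(BJ)/def2-SVP, in electronic energy in the gas phase, raises the barrier, counted from the separated molecules, by 5.7 kcal/mol.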